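The reactant end of the path holds two partners, and the drawn reaction joins them into one bicyclic molecule: `O=C1CC[N+:7](=[CH2:3])[N-:8]1.COCC[C:2]#[CH:9]>>COCC[C:2]1=[CH:9][CH2:3][N:7]2CCC(=O)[N:8]21`. The step drawn here, read from left to right, is a 1,3-dipolar cycloaddition of an azomethine imine to an alkyne.

The left-hand partner, `[CH2:3]=[N+:7]1CCC(=O)[N-:8]1`, is a five-membered ring. N7 carries the formal positive charge and a double bond to the methylene carbon C3. N8 carries the formal negative charge, and it is bonded both to N7 and to the carbonyl carbon of the ring. The other partner, `[CH:9]#[C:2]CCOC`, is a terminal alkyne: C9 bears the hydrogen and C2 bears the methoxyethyl chain. The carbonyl group and the chain are drawn alike on both sides of the arrow.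

The drawing pairs the atoms in one definite way. Two bonds form, C3-C9 and N8-C2. C3-N7 drops to a single bond. C9-C2 is drawn triple on the left and double on the right. The atoms C2, C9, C3, N7 and N8 make up the new ring, and neither N7 nor N8 carries a formal charge on the right. The product, `COCCC1=CCN2CCC(=O)N12`, has two five-membered rings.

What follows is electronic energy at B3LYP-D3(BJ)/def2-SVP in the gas phase, with each barrier counted from the complex of the two partners, wherever nothing else is named. The charges are IAO charges and the bond orders are of Wiberg's kind, in the IAO basis.

The atoms to watch on the way up are C3 facing C9, and N8 facing C2. 26% of the way along the stretch of the path in which the bonds change, the electronic energy at B3LYP-D3(BJ)/def2-SVP in the gas phase lies 12.3 kcal/mol above the complex of the two partners; C3-C9 measures 2.21 Å (bond order 0.28), N8-C2 measures 2.50 Å (0.15).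

Where does the transition state lie? The transition state is reached at 32% of the stretch of the path in which the bonds change. The climb to it amounts to a barrier that comes to 12.8 kcal/mol above the complex of the two partners, in electronic energy at B3LYP-D3(BJ)/def2-SVP in the gas phase, and the second level of the calculation gives a barrier that comes to 16.3 kcal/mol above the complex of the two partners, in electronic energy at ωB97M-V/def2-TZVP//B3LYP-D3(BJ)/def2-SVP in the gas phase.

How far have the two new bonds come at that saddle point? At the transition state the two forming bonds stand, on average, at 28% of their change in bond order; under 40% counts as early and over 60% as late, so it is early; the per cent of the stretch measures something else, the place on the way.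

And do C3-C9 and N8-C2 change together or one after the other? Along the path C3-C9 changes before N8-C2. The calculation places the midpoint of each bond separately: C3-C9 reaches half of its change at 39% of the stretch of the path in which the bonds change, and N8-C2 reaches half of its change at 64% of that stretch. Along the path the bonds change in one stage.

On the far side of the saddle point, the same atoms C3, C9, N8 and C2 are the ones to read again. 97% of the way along the stretch of the path in which the bonds change, the electronic energy at B3LYP-D3(BJ)/def2-SVP in the gas phase lies 38.1 kcal/mol below the complex of the two partners; C3-C9 measures 1.53 Å (bond order 1.00), N8-C2 measures 1.55 Å (0.94). At 97% of that stretch the path is not yet at its end: the energy there lies 13.2 kcal/mol above the minimum at the product end of the path. Over the whole path the calculation gives a reaction energy of -51.3 kcal/mol between the minima at the two ends of the path, in electronic energy at B3LYP-D3(BJ)/def2-SVP in the gas phase.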